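Notes to self on the three-way fragmentation `[H]/N=[C:1](/[O:2][CH:9](C)[OH:5])[CH:4]=C>>C[CH:9]=[O:5].N=[C:1]=[O:2].C=[CH2:4]`. Start with what is drawn. The reactant `[H]/N=[C:1](\[CH:4]=C)[O:2][CH:9](C)[OH:5]` has an imidate carbon, C1, that carries three things: the imine nitrogen with its hydrogen, the oxygen O2, and the vinyl carbon C4. O2 is joined to C9, which bears a methyl group, a hydrogen and the hydroxyl oxygen O5. O5 carries H5. Go round: H5, O5, C9, O2, C1, C4. These are the reacting atoms, and at the transition state they form a ring of six atoms.

What has to happen is fixed by the products. C4-H5 forms, and the vinyl group leaves as `C=[CH2:4]`. O5-H5 breaks, C9-O2 breaks and C1-C4 breaks. C9-O5 rises to a double bond in `CC=O`. C1-O2 rises to a double bond in `N=C=O`.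

Now the blind forecast, made from the structures alone. The forecaster reasoned that O5 would push toward C9 as H5 leaves it, and that this push would expel O2. It reasoned that nitrogen and the freed O2 would then support C1 and weaken its link to C4. The forecaster thought the vinyl carbon would take up a hydrogen poorly until that link had loosened, so it expected the hydrogen transfer and the carbon-carbon cleavage to be out of step. The hydrogen was expected to arrive at C4 before C1 lets go of C4. The forecaster pictured a path in two stages, with the carbon-carbon scission expected to finish in a second phase beyond the saddle point. For the barrier, it argued that three closed-shell products and the oxygen push should help, while it thought the loosening of three sigma bonds at once should still cost energy. The saddle point was expected to lie midway along the path.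

Conventions, written down once: the level is B3LYP-D3(BJ)/def2-SVP in the gas phase and the energies are given in electronic energy, unless something else is named; a barrier is counted from the minimum at the reactant end of the path. Also, the bond orders are of Wiberg's kind, in the IAO basis.

Walk the path from the reactant end. On the way up, the thing to look at is the link between C9 and O2 next to the hydroxyl bond: 25% into the stretch of the path in which the bonds change, the electronic energy at B3LYP-D3(BJ)/def2-SVP in the gas phase stands at 27.6 kcal/mol above the minimum at the reactant end of the path; C4-H5 is 1.84 Å long (bond order 0.07), O5-H5 is 0.98 Å long (0.76), C9-O2 is 1.92 Å long (0.57), C1-C4 is 1.56 Å long (0.95).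

Where is the top? On its position, the blind forecast that the transition state would be central holds: judged by how far the bond changes have come, the transition state is central. The height of the top comes out as a barrier of 52.8 kcal/mol in electronic energy above the minimum at the reactant end of the path at B3LYP-D3(BJ)/def2-SVP in the gas phase. Single points on the same geometries yield a barrier of 61.0 kcal/mol in electronic energy above the minimum at the reactant end of the path at ωB97M-V/def2-TZVP//B3LYP-D3(BJ)/def2-SVP in the gas phase. Regarding that height, the blind forecast of 38.0 kcal/mol for the barrier in electronic energy above the minimum at the reactant end of the path at B3LYP-D3(BJ)/def2-SVP in the gas phase lies 14.8 kcal/mol under the calculated value.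

Past the top, look at C4 and its two partners, the arriving H5 and the departing C1: 76% into the stretch of the path in which the bonds change, the electronic energy at B3LYP-D3(BJ)/def2-SVP in the gas phase stands at 35.3 kcal/mol above the minimum at the reactant end of the path; C4-H5 is 1.10 Å long (bond order 0.80), O5-H5 is 1.63 Å long (0.09), C9-O2 is 2.22 Å long (0.09), C1-C4 is 2.06 Å long (0.21).

Do the bonds go one by one? The only pair for which the calculation names a sequence is the two heavy-atom cleavages: along the path C1-C4 lags behind C9-O2. For the hydrogen against the carbon-carbon bond, the blind forecast that C4-H5 would change before C1-C4 along the path stays open: the calculation does not settle it. The forecast that the path would run in two stages does not hold: along the path the bonds change in one stage.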